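Study notes on this step, as drawn: `c1(nsnc1C1=CCCN(C1)C)OCCCC[CH:3]=[CH2:2].c1cc(ccc1F)[C:8]#[N+:5][O-:4]>>C1C=C(c2nsnc2OCCCC[C@H:3]2[CH2:2][C:8](c3ccc(cc3)F)=[N:5][O:4]2)CN(C1)C`. C2 is a bare terminal methylene. Its neighbour C3 carries a chain of four methylene groups that ends at an ether oxygen on the thiadiazole ring. That ring also bears a six-membered ring with a methylated nitrogen. C8 bears the para-fluorophenyl ring and is triply bonded to N5, which has the formal positive charge. O4 sits on N5 and has the formal negative charge.

The reaction is a cycloaddition of a nitrile oxide to a terminal alkene.

What has to change: C2-C8 forms and C3-O4 forms. The product holds one new five-membered ring. C2-C3 becomes single, and C8-N5 is triple on the left and double on the right.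

The forecaster reasoned that the alkene was unactivated, with only a simple alkyl chain on C3. It thought the groups far down the tether should have almost no electronic effect on the reacting carbons. It judged the fluorine a weak perturbation. The forecaster argued that the nitrile oxide was high in energy and that this should ease the electronic barrier. The forecaster expected a strongly exothermic step with long forming bonds at the transition state. It expected unequal forming bonds, with C2-C8 the shorter. It reasoned that C2 was the less hindered end and that carbon-carbon overlap was favourable. It thought C3-O4 should be the longer bond because O4 should keep its charge longer and C3 carried the alkyl chain. The origin of both energies and geometries is a neural network potential named OrbMol v2. The potential was built to copy ωB97M-V/def2-TZVPD. A small network trained on like steps at the potential's target DFT level corrected both geometries and energies.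

Now the saddle point. The optimised structure shows lengths of 2.15 Å for C2-C8 and 2.31 Å for C3-O4 in the transition state. On the carbon-carbon contact, the forecast of 2.22 Å for C2-C8 ended up 0.07 Å too long. The guess of 2.40 Å for C3-O4 proved 0.09 Å too long. Next to those stand C2-C8 measuring 1.51 Å at the product end and C3-O4 measuring 1.45 Å at the product end of the path.

Bond orders (Wiberg) and charges were computed with GFN2-xTB. The two new bonds show a bond order of 0.27 for C2-C8 at the saddle point and a bond order of 0.19 for C3-O4. Among the bonds inherited from the reactants, the computation gives a bond order of 1.68 for C2-C3, a bond order of 2.06 for C8-N5 and a bond order of 1.37 for N5-O4.

Which partner gives electrons? The substrate has given up electron density at the transition state, and the fluorophenyl nitrile oxide has taken up electron density at the transition state.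

How high does the barrier lie, then? Gas-phase electronic energy is meant, counted from the separated molecules. The climb comes out as an 8.2 kcal/mol barrier. The blind forecast of 10.0 kcal/mol for the barrier turned out 1.8 kcal/mol too high. For the whole step the calculation gives a reaction energy that comes to -54.6 kcal/mol between the separate, relaxed molecules of the two sides. One initial conformer underlies the barrier.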